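`COC(=O)C1(C(=O)OC)C[CH:9]([Se@@:5](C)=[O:3])[CH2:2]1`

The bonds to make and break are H2-O3, H2-C2 and C9-Se5, and they stand in this reaction: `COC(=O)C1(C(=O)OC)C[CH:9]([Se@@:5](C)=[O:3])[CH2:2]1>>COC(=O)C1(C(=O)OC)C[CH:9]=[CH:2]1.C[Se:5][OH:3]`. The step drawn here, read from left to right, is a selenoxide syn elimination.

The reactant is a cyclobutane, with four carbons in its ring. One ring carbon carries two methyl ester groups. A ring methylene joins that carbon to C9, and C2 closes the ring from C9 back to the same carbon. C9 carries one hydrogen and the selenium atom Se5, which makes C9 and C2 neighbours with quite different loads. Se5 bears a methyl group and O3, the oxygen drawn with a double bond to selenium, and the drawing marks Se5 as a stereocentre. C2 is the other ring methylene, and H2 is one of its two hydrogens. On the selenium side, O3 is the atom that takes up the hydrogen: H2-C2 breaks, H2-O3 forms, and H2 passes from C2 to O3. C9-Se5 breaks in the same step, and the selenium unit leaves the ring carbon. C2-C9 rises to a double bond, and the ring product is a cyclobutene. The second product is a small molecule in which Se5 holds its methyl group and a single bond to O3, and O3 now carries the former H2 as a hydroxyl group.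

Barriers are told in electronic energy, at B3LYP-D3(BJ)/def2-SVP; no structure was relaxed in a solvent model: each such model acts on the gas-phase geometries as they are; as its zero a barrier has the reactant at its lowest located minimum. In a conductor-like polarizable continuum model of acetonitrile this step's barrier is 23.7 kcal/mol; in the SMD (solvation model based on density) continuum model of acetonitrile it is 23.3 kcal/mol; that makes a shift of -0.4 kcal/mol. With 148 steps of this class counted, the barrier shifts by a median of -0.4 kcal/mol, in eight of ten steps by -0.7 kcal/mol to -0.1 kcal/mol; this step belongs to those counted and lies within that span. For a further step that belongs to this class, the estimate of the barrier in the SMD model of acetonitrile is the value in the conductor-like model of acetonitrile less 0.4 kcal/mol, plus or minus 0.3 kcal/mol (so far does the span reach from its median); the margin is on the shift alone, not on how true either model is; more than half of the median shift is margin here (0.3 kcal/mol of 0.4 kcal/mol): the direction carries to a further step, the size much less so. For the step at hand, 23.7 kcal/mol less 0.4 kcal/mol gives 23.3 kcal/mol, the very value computed in the SMD model of acetonitrile, to the tenth; had nothing been taken off, 0.4 kcal/mol would lie between the two.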